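`CC[C:6]#[N+:3][N-:2]C.CO[C@@H](C)[CH:5]=[O:7]`

Which bonds have to be made and broken among C6, N3, N2, C5 and O7? Read them off the drawing: `CC[C:6]#[N+:3][N-:2]C.CO[C@@H](C)[CH:5]=[O:7]>>CC[C:6]1=[N:3][N:2](C)[C@H:5]([C@H](C)OC)[O:7]1`. The step drawn here, read from left to right, is a 1,3-dipolar cycloaddition of a nitrile imine to a carbonyl group.

What are you looking at on the left? The nitrile imine `CC[C:6]#[N+:3][N-:2]C` has an ethyl group on C6 and a triple bond from C6 to N3. N3 bears the formal plus charge, and N2 bears the formal minus charge and a methyl group. Its partner `CO[C@@H](C)[CH:5]=[O:7]` is an aldehyde: C5 has one hydrogen, a double bond to O7, and a link to a carbon that bears a methoxy group, a methyl group and a hydrogen. And on the right? The product `CC[C:6]1=[N:3][N:2](C)[C@H:5]([C@H](C)OC)[O:7]1` is one neutral molecule with a ring of five atoms. Which bonds are new? C6-O7 forms, and N2-C5 forms. Which are gone? No bond breaks outright. O7-C5 drops to a single bond, and C6-N3, triple on the left, is a double bond on the right. Where do you find the new stereocentre? At C5, which holds O7, N2, its hydrogen and the side chain.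

The energies are electronic, in the gas phase; both levels are run on one set of geometries, from B3LYP-D3(BJ)/def2-SVP; a reaction energy is the difference between the separate, relaxed molecules of the two sides. This step's reaction energy is -61.8 kcal/mol at M06-2X/def2-TZVP and -64.2 kcal/mol at ωB97M-V/def2-TZVP: a shift of -2.4 kcal/mol. Among the 80 steps counted for this class, the median shift is -2.0 kcal/mol, with eight of ten between -3.3 kcal/mol and -1.4 kcal/mol; this step, one of those counted, lies inside that span. Given a further step of the class, take 2.0 kcal/mol off its reaction energy at M06-2X/def2-TZVP to estimate the one at ωB97M-V/def2-TZVP; 1.3 kcal/mol is the margin, as far as that span reaches from the median; what the margin covers is the shift's spread among the counted steps, not the error of either level; the margin, 1.3 kcal/mol, is more than half of the median's 2.0 kcal/mol: the rule tells which way the reaction energy shifts rather than by how much. Worked on this step, -61.8 kcal/mol less 2.0 kcal/mol makes -63.8 kcal/mol; the calculation at ωB97M-V/def2-TZVP has -64.2 kcal/mol; the difference, 0.4 kcal/mol, is inside the margin; the rule aside, 2.4 kcal/mol separates the value at M06-2X/def2-TZVP from the value at ωB97M-V/def2-TZVP.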